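Which bonds are made and which are broken in `C[C@@:2]12C[C@@H](C(=O)C(F)(F)F)[C@@H:5]([N:9]=[N:1]1)[N:6]=[N:8]2>>C[C:2]1=[N:1][N:9]=[CH:5][C@H](C(=O)C(F)(F)F)C1.[N:6]#[N:8]`? C2-N8 and N6-C5 are the two bonds that break. Between atoms that stand apart in the reactant, none forms.

What is the reactant? `C[C@@:2]12C[C@@H](C(=O)C(F)(F)F)[C@@H:5]([N:9]=[N:1]1)[N:6]=[N:8]2` is a bicycle with C2 and C5 as its bridgeheads. Three bridges of two atoms each join these carbons. One is N1 and N9, joined by a double bond, with N1 on C2 and N9 on C5. The second is N8 and N6, also joined by a double bond, with N8 on C2 and N6 on C5. The third is a methylene carbon on C2 and a methine carbon on C5. Any two bridges close a six-membered ring with the bridgeheads, which gives three such rings in the drawing.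

What comes out? The two products are `C[C:2]1=[N:1][N:9]=[CH:5][C@H](C(=O)C(F)(F)F)C1` and `[N:6]#[N:8]`. The first is a single six-membered ring made of C2, N1, N9, C5, the methine carbon and the methylene carbon. The second is the bridge of N8 and N6, set free as a molecule of its own.

As drawn, from left to right, this step is a retro-Diels-Alder loss of dinitrogen from the bicyclic adduct of an azine and an alkene.

How do the remaining bonds change between the drawn ends? C2-N1 rises to a double bond, and C5-N9 rises to a double bond. N9-N1 drops to a single bond. N8-N6 rises to the triple bond of dinitrogen. The ring of the product thus holds two carbon-nitrogen double bonds joined through a nitrogen-nitrogen single bond.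

What sits on the reacting atoms and next to them? C2 bears a methyl group, and its carbon neighbour is the methylene carbon. C5 bears a hydrogen, and its carbon neighbour is the methine carbon, which holds a trifluoroacetyl group: a ketone carbonyl with a trifluoromethyl group on its far side. The methyl group, the hydrogen and the trifluoroacetyl group all stay in place in the ring of the product.

A bond's progress is the share made of its change in Wiberg bond order from end to end of the path; the energies, electronic, in the gas phase, at B3LYP-D3(BJ)/def2-SVP, count from the minimum at the reactant end of the path. The barrier comes to 9.6 kcal/mol, the reaction energy to -36.7 kcal/mol. The saddle point has C2-N8 at 1.82 Å (bond order 0.55) and N6-C5 at 1.80 Å (bond order 0.58). 42%: so far, on the mean, the two breaking bonds have come at the saddle point; over 376 steps of the class, computed alike, the median is 39%, and the middle eight tenths run from 36% to 42%: this step lies at the upper edge of that span, within a point of its end. Of these steps the half with a reaction energy of -35.3 kcal/mol or under has its saddle points at a median of 38%, the other half at 39%: within a point of each other: in this class the two halves do not part; this step is of the more downhill half. Over 167 classes computed alike the classes' saddle points lie at a median of 26% in the most downhill third of the classes, by their median reaction energies (-107.9 kcal/mol to -35.0 kcal/mol), of 39% in the middle third and of 51% in the third at the uphill end (-7.8 kcal/mol to +38.4 kcal/mol); this step's class, at -35.3 kcal/mol, stands in the first third; for related steps textbooks know this direction, the more downhill the earlier the saddle point, as the Hammond postulate. Eight of ten or more of the steps of this step's class keep within 3 points of its median; allow for as much on a next step of the class.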